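In `C/[N:7]=[CH:6]/[CH:3]=[C:5](/c1ccc([N+](=O)[O-])cc1)[CH3:1]>>C[NH:7]/[CH:6]=[CH:3]\[C:5](c1ccc([N+](=O)[O-])cc1)=[CH2:1]`, N7 carries a methyl group, and C5 carries a para-nitrophenyl ring beside the methyl carbon C1. The step drawn here, read from left to right, is a [1,5] sigmatropic shift of hydrogen from a methyl group, cis to the imine carbon and facing the lone pair of nitrogen, to the nitrogen of a 1-azadiene, giving a dienamine.

The molecule on the left is an open chain running N7, C6, C3, C5, C1, with a double bond between N7 and C6 and another between C3 and C5. N7 has the methyl group and C6 as its only neighbours, and it bears no hydrogen. C6 and C3 each bear one hydrogen, C5 bears none, and C1 bears three, one of them H1. The molecule on the right is an isomer of it, and it is the dienamine: N7 bears the former H1, its methyl group and C6, and C1 is a methylene end with two hydrogens. H1-N7 forms, and H1-C1 breaks: H1 passes from C1 to N7. Along the chain, C1-C5 rises to a double bond and C5-C3 drops to a single bond. C3-C6 rises to a double bond and C6-N7 drops to a single bond. The aryl ring on C5 now stands beside a terminal double bond, and the nitrogen with its hydrogen and methyl group is joined to C6, one end of the new alkene.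

The geometries come from B3LYP-D3(BJ)/def2-SVP and stay the same at both levels; all energies are electronic energies in the gas phase; reaction energies are differences between the reactant and the product, each at its lowest located minimum. This step's reaction energy reads 1.2 kcal/mol at M06-2X/def2-TZVP and 2.2 kcal/mol at ωB97M-V/def2-TZVP; the shift is +1.0 kcal/mol. Over 193 counted steps of this class, the shift has a median of +1.1 kcal/mol, eight of ten from +0.6 kcal/mol to +1.5 kcal/mol; among those counted, this step lies inside that span. Given a further step of the class, add 1.1 kcal/mol to the value at M06-2X/def2-TZVP, and the result estimates that step's reaction energy at ωB97M-V/def2-TZVP, with a margin of 0.5 kcal/mol, that span's farthest reach from its median; the margin tells how well the one level can stand in for the other in this class, not how accurate either is. Applied to this step, the rule turns 1.2 kcal/mol into 2.3 kcal/mol (plus 1.1 kcal/mol); the calculation at ωB97M-V/def2-TZVP has 2.2 kcal/mol; the difference, 0.1 kcal/mol, is inside the margin; taken over unchanged, the value at M06-2X/def2-TZVP would lie 1.0 kcal/mol from the one at ωB97M-V/def2-TZVP.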